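`[CH:5]#[N+:3][NH-:8].C[CH:7]=[O:6]`

A hydrogen on C5, a hydrogen on N8, a methyl group and a hydrogen on C7, and on O6 nothing beyond its double bond to C7: those are the groups at the reacting atoms in `[CH:5]#[N+:3][NH-:8].C[CH:7]=[O:6]>>C[C@@H:7]1[NH:8][N:3]=[CH:5][O:6]1`. As drawn, from left to right, this step is a 1,3-dipolar cycloaddition of a nitrile imine to a carbonyl group.

The left-hand molecule is a chain of three heavy atoms, C5, N3 and N8, and those two hydrogens are all it carries. C5 is joined to N3 by a triple bond and N3 is joined to N8 by a single bond. The drawing puts a formal plus charge on N3 and a formal minus charge on N8, so the molecule is neutral overall. The right-hand molecule is acetaldehyde: C7 and O6 make up its carbonyl group, and the methyl group is the one carbon substituent on C7. The reacting ends of the chain are C5 and N8, and the reacting atoms of the partner are O6 and C7. The drawing pairs them in one way: carbon C5 with oxygen O6, and nitrogen N8 with carbon C7. Two bonds form, C5-O6 and N8-C7. The triple bond C5-N3 is drawn as a double bond on the product side, and O6-C7 drops to a single bond. New in the product is a five-membered ring of O6, C5, N3, N8 and C7, drawn with no formal charge on any atom. C7 now carries four different groups (methyl, hydrogen, O6 and N8) and is drawn with one defined configuration.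

B3LYP-D3(BJ)/def2-SVP, gas phase, for energies, geometries and harmonic frequencies alike; in this class two molecules meet at the saddle point, and both barriers count from the separated molecules. Added here is the change in zero-point energy, the energy that a molecule's vibrations keep even at absolute zero. 5.9 kcal/mol in electronic energy, 7.8 kcal/mol with zero-point energy: a correction of +1.9 kcal/mol. 39 reactions counted for the class: a median correction of +1.4 kcal/mol, four in five between +0.8 kcal/mol and +1.9 kcal/mol. What to try on a further reaction of the class: add 1.4 kcal/mol, allow a margin of 0.6 kcal/mol; at least four cases in five stayed inside that. Here: 7.3 kcal/mol by the sum, 7.8 kcal/mol by the calculation: 0.5 kcal/mol apart, inside the margin.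

How often such an estimate holds was counted on some computed cases of the class; for further cases it may hold less often.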